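`CC(=O)OC[C:4]1=[CH:3][C@H:7](C)[S:5](=O)(=O)[CH2:2]1>>CC(=O)OC[C:4](/[CH:3]=[CH:7]/C)=[CH2:2].O=[S:5]=O`

`C[C@@H:7]1[CH:3]=[C:4](C(F)(F)F)[CH2:2][S:5]1(=O)=O>>C/[CH:7]=[CH:3]/[C:4](C(F)(F)F)=[CH2:2].O=[S:5]=O`

The two reactions drawn here belong to one class: read from left to right, each is a cheletropic loss of sulfur dioxide from a 3-sulfolene to a diene.

What stays the same in the acetoxymethyl member and the trifluoromethyl member is the ring: five atoms, four of them carbon and one sulfur, with two oxygens on the sulfur. In each reactant the ring runs from C2 through C4, C3, C7 and S5 back to C2. C3 and C4 carry the ring double bond, and C7 bears a methyl group. In both reactions C7-S5 and C2-S5 break, and the sulfur leaves with its two oxygens. C7-C3 rises to a double bond, C4-C2 rises to a double bond, and C3-C4 drops to a single bond. The one group that is changed sits on C4: a methylene joined through oxygen to an acetyl group in the acetoxymethyl member, a carbon with three fluorines in the trifluoromethyl member. C4 has no bond to S5. It stands next to C2, the carbon that gives up its sulfur, and it is an atom of both C3-C4 and C4-C2. The products are sulfur dioxide and an open-chain diene, with C2 as its methylene end, a trans double bond between C3 and C7, the methyl group on C7 and the changed group on C4.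

The numbers compared are electronic energies at B3LYP-D3(BJ)/def2-SVP; one set of geometries, from the gas phase, serves both media; a barrier means, for both members, the height above the reactant at its lowest located minimum; gaps of 1.0 kcal/mol or less are left uncalled. For the acetoxymethyl member the barrier in the gas phase is 16.2 kcal/mol, for the trifluoromethyl member it is 20.1 kcal/mol: the two lie 3.9 kcal/mol apart, and the acetoxymethyl member has the lower barrier. The acetoxymethyl member comes to a barrier of 17.6 kcal/mol in a conductor-like polarizable continuum model of toluene, the trifluoromethyl member to one of 20.6 kcal/mol: the two lie 3.0 kcal/mol apart, and the acetoxymethyl member has the lower barrier. From the gas phase to the conductor-like model of toluene the acetoxymethyl member's barrier moves by +1.4 kcal/mol and the trifluoromethyl member's by +0.5 kcal/mol; the trifluoromethyl member's barrier less the acetoxymethyl member's makes a gap of +3.9 kcal/mol before the change and of +3.0 kcal/mol after, a move of 0.9 kcal/mol. Among 397 counted pairs that 293 reactions of the class form, the same change of medium moves a barrier by 0.6 kcal/mol in the median and a pair's gap by 0.4 kcal/mol, sizes without sign; eight of ten gaps move by 0.8 kcal/mol or less; of the 225 pairs whose gap is called in the gas phase, the order is kept in the conductor-like model of toluene by 197, turned round by none and too close to call for 28; this pair is among those counted. Where a further pair of the class comes in, carry the gap over from the gas phase to the conductor-like model of toluene unchanged and allow 0.8 kcal/mol, which covers eight cases of ten; a barrier by itself moves by 0.6 kcal/mol in the median, more than a gap (0.4 kcal/mol) but less than twice as far; none of these numbers says how accurate the continuum model is. The gap of this pair moves by 0.9 kcal/mol, which lies beyond the 0.8 kcal/mol of eight in ten; and the order stands: the lower barrier is the acetoxymethyl member's in the gas phase and in the conductor-like model of toluene.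

How often such an estimate holds was counted on some computed cases of the class; for further cases it may hold less often.

The gas-phase barriers are better taken from ωB97M-V/def2-TZVP, which on the same geometries gives 30.7 kcal/mol for the acetoxymethyl member and 33.3 kcal/mol for the trifluoromethyl member.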